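The forecaster saw the two structures, the bonds that change, the level and the medium, and it saw no number from the calculation: no energy, no bond length, no charge. A chemist with a sketch of the molecule starts from the same place. The step is `C/[N:5]=[CH:8]/[CH:2]=[CH:9]\[O:6][Si:4](C)(C)C1CC1>>C[N:5](/[CH:8]=[CH:2]\[CH:9]=[O:6])[Si:4](C)(C)C1CC1`.

On the left, Si4 carries two methyl groups and a cyclopropyl ring and is bonded to O6. O6 sits on C9, and the chain runs from C9 through C2 and C8 to N5, which carries a methyl group. The chain is drawn with C9 double-bonded to C2 and C8 double-bonded to N5. On the right, the same silicon group is bonded to N5, and O6 is a carbonyl oxygen at the end of the chain. N5-Si4 forms and O6-Si4 breaks. C9-O6 rises to a double bond and C8-C2 rises to a double bond. N5-C8 drops to a single bond and C2-C9 drops to a single bond. The step drawn here, read from left to right, is a 1,5-shift of a silyl group from oxygen to nitrogen.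

The forecaster pictured one cyclic move with no intermediate. The forecaster thought silicon would tolerate an extra neighbour readily. It pictured a bipyramid at the transition state with oxygen and nitrogen at the two tips and both bonds partly made. That arrangement should make the shift easier than the same shift of a carbon group. The forecaster judged that a shift of this sort would go with heat but would not be fast. It guessed a figure for the barrier from there.

The forecaster reasoned that the lone pair on nitrogen would attack silicon well. It expected a well stabilised conjugated product and a reaction near thermoneutral. The transition state should therefore sit roughly midway between the two ends. The forecaster concluded that it was central. Both bonds to silicon should be well stretched from their normal values at that point. The bond to oxygen should be the shorter of the two because oxygen-silicon bonds should be shorter and stronger by nature. The forecaster guessed a length for each along those lines.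

Now the calculation, starting with the bond that has to go. The calculation begins with O6-Si4 at 1.72 Å at the reactant end of the path and reaches O6-Si4 at 1.90 Å at the transition state. The forecast of 2.05 Å for O6-Si4 came out 0.15 Å too long, which counts as a hit.

Now the bond that has to form. The path closes with N5-Si4 at 1.83 Å at the product end of the path, and the transition state has N5-Si4 at 2.03 Å at the transition state. The forecast of 2.25 Å for N5-Si4 came out 0.22 Å too long.

Lengths are one view of the bonds, and for the next view the charges are IAO charges and the bond orders are of Wiberg's kind, in the IAO basis, at B3LYP-D3(BJ)/def2-SVP. On the moving atom we start from Si4 with a charge of 1.27 e at the reactant end of the path and arrive at Si4 with a charge of 1.19 e at the transition state. On the oxygen side we start from O6 with a charge of -0.53 e at the reactant end of the path and arrive at O6 with a charge of -0.48 e at the transition state. The nitrogen side runs from N5 with a charge of -0.29 e at the reactant end of the path to N5 with a charge of -0.28 e at the transition state.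

The chain has its own bonds to watch. Toward nitrogen the transition state has an N5-C8 bond order of 1.59 beside a C8-C2 bond order of 1.29. Toward oxygen it has a C2-C9 bond order of 1.47 beside a C9-O6 bond order of 1.36. Around silicon the same structure has an N5-Si4 bond order of 0.49 beside an O6-Si4 bond order of 0.47. N5-Si4 has made 65% of its change in bond order. O6-Si4 has made 36% of its change in bond order. At the transition state, N5-Si4 is further along than O6-Si4. On average the two forming and breaking bonds stand at 51% of their change in bond order at the transition state. The blind forecast that the transition state would be central holds: the saddle point is central.

Energies come next, and unless something else is named, an energy here is an electronic energy at ωB97M-V/def2-TZVP on geometries from B3LYP-D3(BJ)/def2-SVP in the gas phase, and a barrier is counted from the reactant at its lowest located minimum. For the whole step the calculation gives a reaction energy of 4.8 kcal/mol in electronic energy between the separate, relaxed molecules of the two sides at ωB97M-V/def2-TZVP//B3LYP-D3(BJ)/def2-SVP in the gas phase.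

What does the medium do to the climb? Going from the gas phase to the SMD (solvation model based on density) continuum model of toluene at B3LYP-D3(BJ)/def2-SVP, in electronic energy, moves the barrier, counted from the reactant at its lowest located minimum, by 0.1 kcal/mol, which counts as about the same. Going from the gas phase to the SMD (solvation model based on density) continuum model of acetonitrile at B3LYP-D3(BJ)/def2-SVP, in electronic energy, raises the barrier, counted from the reactant at its lowest located minimum, by 1.1 kcal/mol.

That leaves the barrier itself. Keeping the structures of the saddle point and of the minima on both sides as B3LYP-D3(BJ)/def2-SVP gave them, the barrier in electronic energy above the reactant at its lowest located minimum in the gas phase is 10.6 kcal/mol at B3LYP-D3(BJ)/def2-SVP, 17.4 kcal/mol at B3LYP/6-31G(d), 14.4 kcal/mol at B3LYP-D3(BJ)/def2-TZVP, 12.3 kcal/mol at PBE0-D3(BJ)/def2-TZVP and 13.0 kcal/mol at ωB97M-V/def2-TZVP. The blind forecast of 26.0 kcal/mol for the barrier in electronic energy above the reactant at its lowest located minimum at ωB97M-V/def2-TZVP//B3LYP-D3(BJ)/def2-SVP in the gas phase came out 13.0 kcal/mol too high.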